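What are the barrier of the step `O([C@H]1[C@@H]([C@H](O)[C@@H](O)[C@@H](O1)C)O)[C@H]1[C@@H:6]([C@@H:3](CO)O[C@@H](OCCc2ccc(c(c2)O)OC)[C@@H]1O)[O:7][C:9](C)=[O:4]>>[C@H]1(O)[C@H](OCCc2cc(O)c(OC)cc2)O[C:3](=[CH:6][C@@H]1O[C@@H]1O[C@H]([C@H](O)[C@@H](O)[C@H]1O)C)CO.[C:9]([OH:4])(C)=[O:7]` and the lengths of O4-H3 and C3-H3 at its transition state?

The forecaster could see the structures, the bonds that change, the level, the medium and what was asked, and it could see no number of the calculation. The drawing shows a loss of acetic acid from an acetate. In the drawn reactant C3 carries H3 and the hydroxymethyl group and is bonded to the ring oxygen. C6, its neighbour in the ring, carries O7 of the acetate group, and O4 is the carbonyl oxygen on C9. Between the two sides O4-H3 forms, while C3-H3 and C6-O7 break. C9-O4 becomes single, O7-C9 becomes double, and C3-C6 becomes a double bond.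

The forecaster reasoned that O4 would reach over and take H3 from C3. It expected cleavage of C6-O7 to run ahead and leave partial positive charge on C6. The forecaster reasoned that the gas phase would give this ion-pair character no stabilisation. It expected the closing of the angle between H3 and the acetate oxygen to twist the ring at some cost. The forecaster judged that the ring oxygen on C3 would help by making H3 more acidic. It expected the neighbouring oxygen substituents to disfavour cationic character at C6. The forecaster thought that weak contacts to the hydroxyl groups in the reactant might be partly lost. The forecaster inferred its figure for the barrier from this balance. The proton should sit roughly central between C3 and O4. The forecaster reasoned that the strongly basic acetate-like oxygen and the advanced bond cleavage would shift the transfer slightly past the centre. It guessed a forming O4-H3 bond a little shorter than the breaking C3-H3 bond.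

Both geometries and energies rest on a neural network potential, OrbMol v2. The potential was fitted to ωB97M-V in def2-TZVPD. A small network trained on related steps at the potential's target DFT level corrected the electronic energies. Counting starts at the reactant-side minimum, in gas-phase electronic energy. For the step as a whole the calculation finds an energy change of -1.0 kcal/mol from start to end of the path, with the products still together as one complex. The answer to the first part of the question is an activation barrier of 51.3 kcal/mol. The blind guess of 50.0 kcal/mol for the barrier turned out 1.3 kcal/mol too low. The barrier comes from one initial conformer.

The second part concerns the saddle point. GFN2-xTB gave the Wiberg bond orders. The acetate unit there has a bond order of 1.45 for C9-O4 at the transition state and a bond order of 1.45 for O7-C9. The two ring carbons show a bond order of 1.34 for C3-C6. The bond to the acetate oxygen has a bond order of 0.20 for C6-O7. Its length appears as a C6-O7 distance of 1.45 Å at the reactant end of the path beside C6-O7 of length 2.19 Å at the saddle. The two bonds to H3 have a bond order of 0.50 for C3-H3 and a bond order of 0.28 for O4-H3.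

On the carbon side, the structures show C3-H3 measuring 1.10 Å at the start of the path and a C3-H3 distance of 1.26 Å in the transition structure. The guess of 1.32 Å for C3-H3 came out 0.06 Å too long. On the oxygen side, the structures show an O4-H3 distance of 1.44 Å in the transition state and an O4-H3 distance of 0.98 Å at the product end. The blind forecast of 1.29 Å for O4-H3 in the transition structure lay 0.15 Å too short. The electronic energies include no zero-point energy, and a hydrogen moves in this step. Not drawn is a hydrogen bond at all three points, from a hydroxyl hydrogen to O7.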